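The methoxy member: `CO[CH:3]=[C:4]=O.CC[C:2](C)=[C:9]=O>>CC[C@:2]1(C)[C:4](=O)[C@H:3](OC)[C:9]1=O`

The chloro member: `O=[C:4]=[CH:3]Cl.CC[C:2](C)=[C:9]=O>>CC[C@:2]1(C)[C:4](=O)[C@H:3](Cl)[C:9]1=O`

The two reactions shown share their class: either one, taken from left to right as drawn, is a [2+2] cycloaddition of two ketenes to a cyclobutane-1,3-dione.

The methoxy member has a methoxy group on C3 where the chloro member has a chlorine atom, and that is the one difference between the drawings. On the left-hand side of each member stand two separate ketenes. In the ketene that carries the varied group, C3 bears that group and a hydrogen and is double-bonded to the carbonyl carbon C4. In the partner common to both members, C2 bears a methyl and an ethyl group and is double-bonded to the carbonyl carbon C9. On the right-hand side of each member stands one molecule, a four-membered carbon ring with two ketone groups. Its ring runs from C2 through C4, C3 and C9 and closes back on C2. The right-hand side has two bonds that the left-hand side lacks: C3-C9 forms, and C4-C2 forms. C3-C4 drops to a single bond, and C2-C9 drops to a single bond. The varied group sits directly on C3, an atom whose bonds change, on both sides: the methoxy group through its oxygen, the chlorine by itself. On the left C3 is the end carbon of a ketene; on the right it is the ring carbon between C4 and C9.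

Right-hand side less left-hand side, taken between the separate, relaxed molecules of the two sides: that is either member's reaction energy; lower means further towards the negative; at 1.0 kcal/mol or less apart, two reaction energies are too close to call; the same structures, optimised at B3LYP-D3(BJ)/def2-SVP, are used for both kinds of energy, and the harmonic frequencies come from that level; the reaction energies compared come from the single level B3LYP-D3(BJ)/def2-SVP, for the gas phase; the conditions behind a free energy are an ideal gas at 1 atm for each molecule, and 298.15 K; where two molecules become one, the free motion of two is traded for vibration in one, and the entropy so lost puts the reaction energy in free energy above the electronic one. For the reaction energy in electronic energy the calculation returns -36.4 kcal/mol for the methoxy member and -35.0 kcal/mol for the chloro member; the methoxy member's reaction energy is the lower of the two, by 1.4 kcal/mol. In free energy, -20.3 kcal/mol is computed as the reaction energy of the methoxy member, -18.6 kcal/mol as that of the chloro member; the two differ by 1.7 kcal/mol, with the methoxy member the lower. The difference, the chloro member's reaction energy less the methoxy member's, is what a formal exchange would cost or give: the chloro member's reaction forwards together with the methoxy member's backwards. The shifts from electronic energy to free energy are +16.1 kcal/mol (the methoxy member) and +16.4 kcal/mol (the chloro member); the difference was +1.4 kcal/mol and becomes +1.7 kcal/mol: a change of 0.3 kcal/mol. The count for this class covers 31 pairs built from 32 reactions: 0.5 kcal/mol is the median size of a difference's change, 16.9 kcal/mol that of a reaction energy's shift; in eight pairs out of ten the change is 0.8 kcal/mol or less; ranking is possible in electronic energy for 25 pairs: in free energy the ranking comes out the same in 24, opposite in none, too close to call in 1; this pair is part of that count. In the case of one more pair from this class, carry the difference in electronic energy over unchanged; eight times out of ten the difference in free energy lies within 0.8 kcal/mol of that; the lower member stays the lower in 24 of 25 pairs that can be ranked; the 0.5 kcal/mol of a difference compares with 16.9 kcal/mol for a reaction energy on its own: at least double; whether the harmonic treatment is right in itself, these counts do not say. The rule, applied to this pair, misses by 0.3 kcal/mol, within the 0.8 kcal/mol allowed; the methoxy member stays the lower member, in electronic energy and in free energy.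

How often such an estimate holds was counted on some computed cases of the class; for further cases it may hold less often.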